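`COC(=O)[C:7](C#N)=[N+:1]=[N-:4].C[Se][CH:6]=[CH2:3]`

Two bonds have to be made: C7-C6 forms and N4-C3 forms. No bond is broken outright. That much can be read from the two partners, `COC(=O)[C:7](C#N)=[N+:1]=[N-:4]` and `C[Se][CH:6]=[CH2:3]`, and from the product `COC(=O)[C@@:7]1(C#N)[N:1]=[N:4][CH2:3][C@H:6]1[Se]C`. C7 carries the ester group and the cyano group and is joined to N1, which is joined to the terminal N4. C6 carries the methylselanyl group and is joined to the methylene end C3. In the drawn structures C6-C3 drops to a single bond, and C7-N1 drops to a single bond as well. The product is a ring of five atoms as drawn, with the ester group and the cyano group on one ring carbon and the selenium on its neighbour.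

What shape does the system take where the energy peaks? At the saddle point the reacting atoms C7, N1, N4, C3 and C6 form a ring of five atoms, with the ester carbonyl group s-cis to the reacting C7-N1 double bond.

A sceptic then asks how high that point lies, and at once has to ask a prior question: high by what measure, and counted from where? The convention has to be fixed beforehand: the level is B3LYP-D3(BJ)/def2-SVP in the gas phase and the energies are given in electronic energy, unless something else is named; a barrier is counted from the separated molecules. All structures, the saddle point and the minima on both sides, were optimised there, and every other level named below is a single point on them.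

On its own structures the calculation gives a barrier of 13.8 kcal/mol in electronic energy above the separated molecules at B3LYP-D3(BJ)/def2-SVP in the gas phase. What is released once both bonds are closed? The same treatment yields a reaction energy of -23.1 kcal/mol in electronic energy between the separate, relaxed molecules of the two sides at B3LYP-D3(BJ)/def2-SVP in the gas phase.

How firmly does that barrier stand when the level is exchanged? Start with the nearest name. Here one finds a barrier of 22.5 kcal/mol in electronic energy above the separated molecules at B3LYP/6-31G(d)//B3LYP-D3(BJ)/def2-SVP in the gas phase. As for the difference, in electronic energy in the gas phase, the change from B3LYP-D3(BJ)/def2-SVP to B3LYP/6-31G(d)//B3LYP-D3(BJ)/def2-SVP raises the barrier, counted from the separated molecules, by 8.7 kcal/mol. The reaction energy has to be asked for again too, and it comes out as a reaction energy of -17.1 kcal/mol in electronic energy between the separate, relaxed molecules of the two sides at B3LYP/6-31G(d)//B3LYP-D3(BJ)/def2-SVP in the gas phase.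

What does the next name on that basis set say? It brings a barrier of 17.3 kcal/mol in electronic energy above the separated molecules at M06-2X/6-31G(d)//B3LYP-D3(BJ)/def2-SVP in the gas phase, with a reaction energy of -31.8 kcal/mol in electronic energy between the separate, relaxed molecules of the two sides at M06-2X/6-31G(d)//B3LYP-D3(BJ)/def2-SVP in the gas phase. Against the level of the geometries, in electronic energy in the gas phase, the change from B3LYP-D3(BJ)/def2-SVP to M06-2X/6-31G(d)//B3LYP-D3(BJ)/def2-SVP raises the barrier, counted from the separated molecules, by 3.5 kcal/mol.

Next, back on the basis set of the geometries, stands a barrier of 19.5 kcal/mol in electronic energy above the separated molecules at ωB97X-D/def2-SVP//B3LYP-D3(BJ)/def2-SVP in the gas phase. For this one, in electronic energy in the gas phase, the change from B3LYP-D3(BJ)/def2-SVP to ωB97X-D/def2-SVP//B3LYP-D3(BJ)/def2-SVP raises the barrier, counted from the separated molecules, by 5.7 kcal/mol.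

Two levels with the other basis set remain. One of them supplies a barrier of 20.6 kcal/mol in electronic energy above the separated molecules at ωB97M-V/def2-TZVP//B3LYP-D3(BJ)/def2-SVP in the gas phase; in electronic energy in the gas phase, the change from B3LYP-D3(BJ)/def2-SVP to ωB97M-V/def2-TZVP//B3LYP-D3(BJ)/def2-SVP raises the barrier, counted from the separated molecules, by 6.8 kcal/mol. The other supplies a barrier of 16.5 kcal/mol in electronic energy above the separated molecules at PBE0-D3(BJ)/def2-TZVP//B3LYP-D3(BJ)/def2-SVP in the gas phase. Measured from the starting value, in electronic energy in the gas phase, the change from B3LYP-D3(BJ)/def2-SVP to PBE0-D3(BJ)/def2-TZVP//B3LYP-D3(BJ)/def2-SVP raises the barrier, counted from the separated molecules, by 2.7 kcal/mol.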